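I start with what is drawn. The reactant is `Oc1ccc(/[CH:7]=[CH:4]/[CH:9]=[CH:3]\[CH:8]=[CH2:5])cc1`. C7 carries the hydroxyphenyl ring. C5 is a bare methylene end. Between them runs the chain C4, C9, C3, C8, with three double bonds as drawn. The product is `Oc1ccc([C@H:7]2[CH2:5][CH:8]=[CH:3][CH:9]=[CH:4]2)cc1`. C5-C7 forms, so a six-membered ring closes. C8-C3 rises to a double bond. C9-C4 rises to a double bond. C5-C8 drops to a single bond, C3-C9 drops to a single bond, and C4-C7 drops to a single bond. One bond forms, none breaks. C7 becomes a stereocentre with four single bonds.

What would one expect for the energies? The forecaster reasoned that the aryl group is conjugated with the triene in the open form and that this conjugation would be lost in the ring. It reasoned that the closure should release energy by trading pi bonding for a new single bond, and that the lost conjugation should temper this. The forecaster thought that the aryl group would leave the barrier close to that of the unsubstituted triene. It reasoned that the chain would have to coil to bring its ends near, and that this cost should be part of the barrier. The forecaster judged the hydroxyl group to be a remote spectator.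

Now I need numbers, and a convention to begin with: what follows is electronic energy at ωB97M-V/def2-TZVP on geometries from B3LYP-D3(BJ)/def2-SVP in the gas phase wherever nothing else is named, with each barrier counted from the reactant at its lowest located minimum. For the saddle point the calculation gives a 29.4 kcal/mol barrier in electronic energy above the reactant at its lowest located minimum at ωB97M-V/def2-TZVP//B3LYP-D3(BJ)/def2-SVP in the gas phase. On the height of that climb, the blind forecast of 29.0 kcal/mol for the barrier in electronic energy above the reactant at its lowest located minimum at ωB97M-V/def2-TZVP//B3LYP-D3(BJ)/def2-SVP in the gas phase lies 0.4 kcal/mol under the calculated value and counts as a hit. The closure itself has a reaction energy in electronic energy between the separate, relaxed molecules of the two sides at ωB97M-V/def2-TZVP//B3LYP-D3(BJ)/def2-SVP in the gas phase that comes to -15.3 kcal/mol. The blind forecast of -13.0 kcal/mol for the reaction energy in electronic energy between the separate, relaxed molecules of the two sides at ωB97M-V/def2-TZVP//B3LYP-D3(BJ)/def2-SVP in the gas phase lies 2.3 kcal/mol over the calculated value.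

I commit to that barrier and ask what else it can be called. Next kind of energy: I find a 29.1 kcal/mol barrier in electronic energy with zero-point energy above the reactant at its lowest located minimum at ωB97M-V/def2-TZVP//B3LYP-D3(BJ)/def2-SVP in the gas phase. Thermal terms come next, with a 28.3 kcal/mol barrier in enthalpy above the reactant at its lowest located minimum at ωB97M-V/def2-TZVP//B3LYP-D3(BJ)/def2-SVP in the gas phase. The free energy of activation is the free energy of the saddle point minus that of the starting minimum, with the thermal and entropic terms of both included. In its harmonic form this is a 30.2 kcal/mol barrier in free energy (harmonic, 1 atm) above the reactant at its lowest located minimum at ωB97M-V/def2-TZVP//B3LYP-D3(BJ)/def2-SVP in the gas phase. As for the size of that step, going from electronic energy to free energy (harmonic, 1 atm) at B3LYP-D3(BJ)/def2-SVP in the gas phase moves the barrier, counted from the reactant at its lowest located minimum, by 0.9 kcal/mol, which counts as about the same. With the low modes treated differently and the other standard state, the same saddle point carries a 30.1 kcal/mol barrier in free energy (low modes after Grimme, 1 M) above the reactant at its lowest located minimum at ωB97M-V/def2-TZVP//B3LYP-D3(BJ)/def2-SVP in the gas phase.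

One question is left. From where do I count? The path itself ends at a minimum of its own on the reactant side, and from there I get a 21.1 kcal/mol barrier in electronic energy above the minimum at the reactant end of the path at ωB97M-V/def2-TZVP//B3LYP-D3(BJ)/def2-SVP in the gas phase.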